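In `FC(F)(F)[C:6]#[N+:5][S-:3].c1coc([C:4]#[N:9])n1>>FC(F)(F)[c:6]1[n:5][s:3][c:4](-c2ncco2)[n:9]1`, the bonds that have to be made are C6-N9 and S3-C4. The step drawn here, read from left to right, is a 1,3-dipolar cycloaddition of a nitrile sulfide to a cyano group. No bond is drawn as breaking outright. One reactant, `FC(F)(F)[C:6]#[N+:5][S-:3]`, is the nitrile sulfide: C6 is joined to N5 by a triple bond, and N5 is joined to the terminal sulfur S3. Its formal charges are positive on N5 and negative on S3. C6 bears the trifluoromethyl group as its one substituent. The other reactant, `[N:9]#[C:4]c1ncco1`, holds the cyano group: the cyano carbon C4 has a triple bond to the terminal nitrogen N9. C4 is attached to an oxazole ring, at the ring carbon that lies between the oxygen and the nitrogen of that ring. The reacting ends of the nitrile sulfide are C6 and S3, and those of the cyano group are C4 and N9. C6 bonds to N9, and S3 bonds to C4. The product, `FC(F)(F)[c:6]1[n:5][s:3][c:4](-c2ncco2)[n:9]1`, contains a new five-membered ring built from one sulfur, two nitrogens and two carbons. In the Kekulé form of this product, C6-N5 and N9-C4 are double bonds, each of them a triple bond in its reactant. No atom of the product carries a formal charge. Each reaction energy is the difference between the separate, relaxed molecules of the two sides: what the product side has, less what the reactant side has; geometries, harmonic frequencies and energies are all computed at B3LYP-D3(BJ)/def2-SVP in the gas phase; in this class two molecules become one. The electronic reaction energy of this step, -64.7 kcal/mol, becomes -61.1 kcal/mol with zero-point energy: the correction amounts to +3.6 kcal/mol. Zero-point energy is what vibrations hold even at absolute zero; two molecules end as one, so free motion has turned into further vibrations, and the product side holds more zero-point energy. Taking every class together, over 22,029 computed steps in which two molecules become one, none larger than 28 non-hydrogen atoms, the median of the corrections is +4.5 kcal/mol and four in five fall between +3.4 kcal/mol and +5.6 kcal/mol; for a similar step of a class not counted here: add 4.5 kcal/mol to its electronic reaction energy; margin 1.1 kcal/mol. That margin comes from the classes counted, most of them cycloadditions, and holds less often outside them. Narrowed to this class (61 counted steps) the median correction is +3.7 kcal/mol and four in five fall between +3.4 kcal/mol and +4.9 kcal/mol; the step told here stands inside that range. For a further step of the class: add 3.7 kcal/mol to its electronic reaction energy to obtain the one with zero-point energy; margin 1.2 kcal/mol (how far that range reaches from its median); the margins told here describe the correction's spread, not the reaction energy's accuracy. Worked on this step, the rule by the count of molecules gives -60.2 kcal/mol; computed: -61.1 kcal/mol; 0.9 kcal/mol apart, inside the count's margin of 1.1 kcal/mol. The class's rule, worked likewise: -64.7 kcal/mol plus 3.7 kcal/mol gives -61.0 kcal/mol, 0.1 kcal/mol from the computed -61.1 kcal/mol, inside the class's margin of 1.2 kcal/mol; here the class's rule comes nearer.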